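`c1ccc([C:2](=[O:9])[N-:6][N+:3]#[C:1]c2ccccc2)cc1`

One bond has to be made, C1-O9, and no bond of the drawing has to be broken outright: `c1ccc([C:2](=[O:9])[N-:6][N+:3]#[C:1]c2ccccc2)cc1>>c1ccc(-[c:2]2[o:9][c:1](-c3ccccc3)[n:3][n:6]2)cc1`. As drawn, from left to right, this step is a ring closure of an N-acyl nitrile imine to a 1,3,4-oxadiazole.

Read the left side atom by atom. C2 carries a phenyl ring, holds O9 by a double bond and is joined to N6, which bears the formal negative charge. N6 is joined to N3, which bears the formal positive charge. N3 is held to C1 by a triple bond, and C1 carries the second phenyl ring. The five atoms O9, C2, N6, N3 and C1 thus make an open chain, and C1-O9 joins its two ends.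

The right side holds a five-membered ring with a phenyl ring on each of its two carbons. Its atoms run O9, C1, N3, N6, C2 and back to O9. The drawing asks for more than the new bond. C2-O9 drops to a single bond. N6-C2 gains double-bond character. C1-N3 drops from a triple bond to a double bond. N3 and N6 stay joined on both sides.

With the structures read, the path can be followed. Unless something else is named, an energy here is an electronic energy at B3LYP-D3(BJ)/def2-SVP in the gas phase, and a barrier is counted from the minimum at the reactant end of the path. Also, bond orders are Wiberg bond orders in the IAO basis. The bond to follow along the path is C1-O9, the one that is new.

The atoms to look at are C1 and O9. How far apart do they stand, and at what energy? 1% into the stretch of the path in which the bonds change, the electronic energy at B3LYP-D3(BJ)/def2-SVP in the gas phase stands at 5.2 kcal/mol above the minimum at the reactant end of the path; C1-O9 is 2.57 Å long (bond order 0.10).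

Where does the transition state lie? The transition state comes at 29% of the stretch of the path in which the bonds change. Judged by how far the bond changes have come, the transition state is early.

How high is the climb to it? The calculation puts the step at a barrier of 6.5 kcal/mol in electronic energy above the minimum at the reactant end of the path at B3LYP-D3(BJ)/def2-SVP in the gas phase. Beside it stands a barrier of 5.1 kcal/mol in electronic energy above the minimum at the reactant end of the path at ωB97M-V/def2-TZVP//B3LYP-D3(BJ)/def2-SVP in the gas phase.

Where does C1-O9 reach the middle of its change? C1-O9 reaches half of its change at 63% of the stretch of the path in which the bonds change. Along the path the bonds change in one stage.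

Then the bond to look at is C1-O9. 73% into the stretch of the path in which the bonds change, the electronic energy at B3LYP-D3(BJ)/def2-SVP in the gas phase stands at 3.9 kcal/mol below the minimum at the reactant end of the path; C1-O9 is 1.78 Å long (bond order 0.70). At 73% of that stretch the path is not yet at its end: the energy there lies 28.3 kcal/mol above the minimum at the product end of the path. The step carries a -32.2 kcal/mol reaction energy in electronic energy between the minima at the two ends of the path at B3LYP-D3(BJ)/def2-SVP in the gas phase. B3LYP-D3(BJ)/def2-SVP puts this step's reaction energy too high: on the same geometries ωB97M-V/def2-TZVP gives -40.9 kcal/mol.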